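In `Clc1cccc([C@H:9]([CH:4]=[CH2:5])[O:1][C:2](C(Cl)(Cl)Cl)=[NH:7])c1>>Clc1cccc(/[CH:9]=[CH:4]\[CH2:5][NH:7][C:2](C(Cl)(Cl)Cl)=[O:1])c1`, the bond to be made is N7-C5 and the bond to be broken is O1-C9. As drawn, from left to right, this step is a [3,3]-sigmatropic rearrangement of an allylic imidate to an amide (the Overman type). The reactant, `[CH2:5]=[CH:4][C@H:9]([O:1][C:2](=[NH:7])C(Cl)(Cl)Cl)c1cccc(Cl)c1`, has its stereocentre at C9, which bears one hydrogen, a meta-chlorophenyl ring, O1 and C4. C4 bears one hydrogen and is doubly bonded to C5, the methylene end of the vinyl group. O1 links C9 to C2, and C2 carries the trichloromethyl group and a double bond to N7, which bears one hydrogen. In the same step as the making and breaking of those two bonds, C4-C5 drops to a single bond, C9-C4 rises to a double bond, N7-C2 drops to a single bond and C2-O1 rises to a double bond. At the saddle point the reacting atoms O1, C2, N7, C5, C4 and C9 form a ring of six atoms, a chair. The product, `[O:1]=[C:2]([NH:7][CH2:5]/[CH:4]=[CH:9]\c1cccc(Cl)c1)C(Cl)(Cl)Cl`, is an amide: C2 is now a carbonyl carbon bearing O1, N7 and the trichloromethyl group, N7 bears C5 and one hydrogen, and the new double bond has the aryl ring on C9 and C5 on C4, drawn cis to each other. In this class one molecule passes through the saddle point; its barriers here are measured from the reactant at its lowest located minimum, at B3LYP-D3(BJ)/def2-SVP, gas phase, on that level's own geometries and harmonic frequencies. Zero-point energy is what a molecule's vibrations keep at absolute zero; a barrier takes in its change from starting point to saddle point. With zero-point energy the barrier of this step reads 26.5 kcal/mol, in electronic energy 27.5 kcal/mol: they differ by the correction, -1.0 kcal/mol. Over 226 counted steps of the class: a median correction of -1.2 kcal/mol, -1.7 kcal/mol to -0.9 kcal/mol for four in five; this step's correction lies inside that range. The rule to carry over: electronic barrier less 1.2 kcal/mol gives the barrier with zero-point energy, within 0.5 kcal/mol for at least four in five counted steps. Tried on this step: 27.5 kcal/mol with 1.2 kcal/mol taken off comes to 26.3 kcal/mol; the calculation gives 26.5 kcal/mol: 0.2 kcal/mol off, inside the margin. B3LYP-D3(BJ)/def2-SVP puts this step's electronic barrier too low: on the same geometries ωB97M-V/def2-TZVP gives 35.5 kcal/mol.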